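`[CH2:4]=[N+:1]=[N-:9].C/[CH:5]=[N:2]/c1ccc([N+](=O)[O-])cc1`

Which bonds have to be made, and which have to be broken, among C4, C5, N1, N9 and N2 in `[CH2:4]=[N+:1]=[N-:9].C/[CH:5]=[N:2]/c1ccc([N+](=O)[O-])cc1>>C[C@H:5]1[CH2:4][N:1]=[N:9][N:2]1c1ccc([N+](=O)[O-])cc1`? The step drawn here, read from left to right, is a 1,3-dipolar cycloaddition of a diazo compound to an imine. Start with the new ones: C4-C5 forms and N9-N2 forms, and that makes two bonds for you to count. What breaks outright? Nothing does: every pair of atoms joined on the left stays joined on the right. C4-N1 drops to a single bond, and C5-N2 drops to a single bond. N1-N9 is drawn as a double bond on both sides of the arrow.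

Now look at the partners. What is the molecule on the left? It is diazomethane, a chain of three heavy atoms. C4 carries two hydrogens and is double-bonded to N1, which has a formal plus charge, and N1 is double-bonded to N9, which has a formal minus charge. The other partner is the imine. Its C5 bears a methyl group and one hydrogen, and its N2 bears a phenyl ring with a nitro group para to N2. At the saddle point the reacting atoms form a ring of five atoms.

What is new in the product? A ring of five atoms closes as drawn, made of C4, C5, N2, N9 and N1, and the formal charges on N1 and N9 are gone. C5 is now a stereocentre, drawn with one configuration, and N2 now bears three single bonds, to C5, N9 and the phenyl ring.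

Both barriers are electronic energies in the gas phase, counted from the separated molecules, on geometries from B3LYP-D3(BJ)/def2-SVP. This step's barrier reads 12.2 kcal/mol at B3LYP-D3(BJ)/def2-SVP and 14.7 kcal/mol at B3LYP-D3(BJ)/def2-TZVP, a move by +2.5 kcal/mol. Among the 46 steps of its class computed alike the median move is +3.2 kcal/mol; between +2.3 kcal/mol and +4.9 kcal/mol lie eight of ten: this step lies inside that span. What to allow for on a next step of this class computed alike: 1.7 kcal/mol around the barrier at B3LYP-D3(BJ)/def2-SVP with the class's median added, as in eight of ten or more of these steps. This step's own sum, 15.4 kcal/mol, misses its barrier at B3LYP-D3(BJ)/def2-TZVP by 0.7 kcal/mol: within the allowance; with nothing added the two barriers lie 2.5 kcal/mol apart; this step is one of the 46 steps counted.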